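In `COC(=O)c1ccc([CH2:8][C:1][Cl:7])cc1>>COC(=O)c1ccc(/[CH:8]=[CH:1]\[Cl:7])cc1`, H8-C1 forms. In the same step H8-C8 breaks. The step drawn here, read from left to right, is a 1,2-shift of hydrogen in a singlet carbene. One molecule goes in and one comes out, and the bond changes are confined to two neighbouring carbons, C8 and C1, which stay joined to each other on both sides of the arrow.

On the left, C1 is the carbene carbon. It has two neighbours as drawn, C8 and the chlorine Cl7, and it carries no hydrogen. C8 is a methylene carbon: it carries H8 and a second hydrogen that has no label, and its other two bonds go to C1 and to a carbon of the benzene ring. The reacting pair therefore bears a chlorine on the carbene carbon and an aryl group on its neighbour. That aryl group is a benzene ring with two substituents in a para relation, the chain that holds C8 and a methyl ester group. The ester group stands on the ring, away from the reacting atoms, and it is drawn the same on both sides.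

The hydrogen H8 moves from C8 to C1, so the count of hydrogens on C1 goes from none to one, and the count on C8 goes from two to one. The unnamed hydrogen stays on C8. C8-C1, drawn as a single bond on the left, rises to a double bond on the right. Cl7 is drawn on C1 by a single line on both sides. The product is an alkene: C1 bears the former H8 and Cl7, and C8 bears the unnamed hydrogen and the aryl group. As drawn, the aryl group and Cl7 stand cis across the new double bond.

The question for this step is how far H8-C1 and H8-C8 have come at the saddle point, and where that place stands among steps of its class.

At B3LYP-D3(BJ)/def2-SVP in the gas phase: electronic energies, counted from the minimum at the reactant end of the path; a bond's progress is the share made of its change in Wiberg bond order between the path's two ends. 10.2 kcal/mol is the barrier, -64.3 kcal/mol the reaction energy. The saddle point in numbers: H8-C1 1.37 Å (bond order 0.40) and H8-C8 1.28 Å (bond order 0.50). 43%: so far, on the mean, the two forming and breaking bonds have come at the saddle point; over 74 steps of the class, computed alike, the median is 48%, and the middle eight tenths run from 38% to 52%: this step lies inside that span. Cut in two at their median reaction energy, -53.6 kcal/mol, these steps part so: the more downhill half has its saddle points at a median of 44%, the other half at 51%: in this class the bonds have come less far at the saddle points of the more downhill steps; this step is of the more downhill half. Its class beside two others computed alike, in the order of their median reaction energies; each gives that median and the median of how far the bonds have come at the saddle points: this step's class, 74 steps: -53.6 kcal/mol, 48%; a 6 pi electrocyclic ring closure, 174 steps: -22.7 kcal/mol, 40%; a 1,3-borotropic shift of an allylboron compound, 52 steps: +5.4 kcal/mol, 54%. In this step's class the bonds have come within 10 points of the class's median in eight of ten or more of the steps: so much to allow for on a next step of the class; less far the more downhill that next step is.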